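Here is the problem as it is set. We are given `[H]/[N:3]=[CH:1]\[CH:4]=[N:2]/[C:9](=C)[CH:5](C)C>>C=[C:9]=[N:2][CH:4]1[NH:3][CH:1]1[CH:5](C)C` and nothing else. How high is the barrier of this step, and which of the two new bonds, C5-C1 or C4-N3, is further along at the transition state? For the convention, what follows is electronic energy at B3LYP-D3(BJ)/def2-SVP in the gas phase wherever nothing else is named, with each barrier counted from the minimum at the reactant end of the path.

Let us read the structures. In the reactant, C1 is double-bonded to N3, C4 is double-bonded to N2, and C1 and C4 are joined by a single bond. N2 carries C9, which bears a methylene end and the isopropyl carbon C5. In the product, C1, C4 and N3 make a three-membered ring, C5 sits on C1, and C9 is cumulated between its methylene end and N2. C5-C9 breaks, C5-C1 forms and C4-N3 forms. The reacting atoms form a ring of six at the transition state.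

What would one say with no computer at hand? The forecaster reasoned that a conjugated system would have to be broken up and that the product would give no thermodynamic help. It reasoned that a secondary alkyl group should migrate poorly, so the climb was expected to exceed that of an ordinary pericyclic rearrangement. The forecaster expected the closure of nitrogen onto carbon to stand close to its final length at the saddle point. The old bond of the migrating carbon was expected to be stretched to an intermediate degree.

Now the energy. The climb comes out as a barrier in electronic energy above the minimum at the reactant end of the path at B3LYP-D3(BJ)/def2-SVP in the gas phase that comes to 98.2 kcal/mol. The blind forecast of 65.0 kcal/mol for the barrier in electronic energy above the minimum at the reactant end of the path at B3LYP-D3(BJ)/def2-SVP in the gas phase lies 33.2 kcal/mol under the calculated value.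

We turn to the geometry, where the optimised saddle point shows lengths of 2.00 Å for C5-C1 and 2.26 Å for C4-N3 and 2.33 Å for C5-C9 at the transition state. On the ring closure, the forecast of 1.85 Å for C4-N3 is 0.41 Å shorter than the calculated value. The forecast of 2.15 Å for C5-C9 is 0.18 Å shorter than the calculated value.

How far has each bond come? A word on definitions: the charges are IAO charges and the bond orders are of Wiberg's kind, in the IAO basis. For the two new bonds, the bond order of C5-C1 at the transition state, 0.52, is larger than that of C4-N3, 0.26. In terms of progress, C5-C1 has made 52% of its change in bond order at the transition state, while C4-N3 has made 23% of its change in bond order.

The answer: a barrier of 98.2 kcal/mol in electronic energy above the minimum at the reactant end of the path at B3LYP-D3(BJ)/def2-SVP in the gas phase; C5-C1 further along than C4-N3 at the transition state.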